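`C[C:5](=O)[N:9](C)/[CH:1]=[N:6]/C1OCCO1`

Of C5-N6 and C5-N9, which bond has to be made and which broken in `C[C:5](=O)[N:9](C)/[CH:1]=[N:6]/C1OCCO1>>C[C:5](=O)[N:6](C1OCCO1)/[CH:1]=[N:9]/C`?

The step drawn here, read from left to right, is a 1,3-shift of an acyl group between the two nitrogens of an amidine.

C5-N6 forms and C5-N9 breaks. C5 is the carbonyl carbon of an acetyl group, bonded to a methyl group and a doubly bonded oxygen, and it passes from N9 to N6.

What does this ask of C1, the carbon joined to both nitrogens? In the reactant C1 bears one hydrogen, a single bond to N9 and a double bond to N6. N9-C1 rises to a double bond, and C1-N6 drops to a single bond.

Which groups sit on the two nitrogens? N9 bears a methyl group. N6 bears a ring carbon that also carries one hydrogen and stands between the two oxygens of a five-membered ring, whose other two members are methylene carbons. In the product, N6 has three carbon neighbours, C5, C1 and the ring carbon, and N9 has two, C1 and the methyl carbon.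

The geometries are those optimised in the gas phase, and a solvent model enters by single-point energies on them; barriers are told in electronic energy, at B3LYP-D3(BJ)/def2-SVP; a barrier is counted from the reactant at its lowest located minimum.

For this step a barrier of 38.7 kcal/mol in the gas phase stands beside one of 38.6 kcal/mol in a conductor-like polarizable continuum model of acetonitrile: the change of medium shifts the barrier by -0.1 kcal/mol.

Taking the 86 counted steps of the class together, the median of the shifts is -2.1 kcal/mol, and -3.8 kcal/mol to -0.8 kcal/mol is the span of eight in ten; this step belongs to those counted and lies above that span.

With a further step of the class in view, its barrier in the gas phase less 2.1 kcal/mol stands for the one in the conductor-like model of acetonitrile, in most cases within 1.7 kcal/mol (so far does the span reach from its median); the margin is on the shift alone, not on how true the continuum model is; the margin of this class is larger than half of its median shift (1.7 kcal/mol against 2.1 kcal/mol): in eight of ten counted steps the barrier shifts the same way, by -3.8 kcal/mol at one end and -0.8 kcal/mol at the other.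

For the step at hand, 38.7 kcal/mol less 2.1 kcal/mol gives 36.6 kcal/mol, while the conductor-like model of acetonitrile gives 38.6 kcal/mol, so that 2.0 kcal/mol lies between the two, outside the margin; the barrier in the gas phase, left as it is, lies 0.1 kcal/mol from the value computed in the conductor-like model of acetonitrile: nearer than the rule's estimate.

How often such an estimate holds was counted on some computed cases of the class; for further cases it may hold less often.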